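`C=[C:9]1O[C:7](C)=[C:4](C)[CH2:6]1`

Let me sort the bonds. C7-C9 forms. C6-C9 breaks. C6-C4 rises to a double bond. C7-C4 drops to a single bond. That is the whole list, and I write the step out as `C=[C:9]1O[C:7](C)=[C:4](C)[CH2:6]1>>C=[C:9]1O[C:7]1(C)[C:4](C)=[CH2:6]`.

Now the structures. The reactant `C=[C:9]1[CH2:6][C:4](C)=[C:7](C)O1` is a ring of five atoms: the oxygen, C9, C6, C4 and C7. C9 carries a methylene group outside the ring. C7 and C4 each carry a methyl group. In the product `[CH2:6]=[C:4](C)[C:7]1(C)O[C:9]1=C` the oxygen, C9 and C7 make a ring of three atoms. C4 and C6 now hang on C7 as a side chain, with C6 as a methylene end. So C9 lets go of C6 and takes hold of C7, the other end of the three-carbon unit. At the saddle point the reacting atoms C9, C6, C4 and C7 form a ring of four atoms.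

I need an energy scale, and I fix it once: barriers are counted from the minimum at the reactant end of the path; unless something else is named they are given in electronic energy, in the gas phase, at B3LYP-D3(BJ)/def2-SVP. The saddle point and the minima on both sides were optimised there. The other levels are single points on those structures.

What is open? How high is the barrier? What does each other level do to it?

I take the shifts in turn, starting with the same basis set: in electronic energy in the gas phase, the change from B3LYP-D3(BJ)/def2-SVP to B3LYP/def2-SVP//B3LYP-D3(BJ)/def2-SVP moves the barrier, counted from the minimum at the reactant end of the path, by 0.2 kcal/mol, which counts as about the same. Next comes the second level: in electronic energy in the gas phase, the change from B3LYP-D3(BJ)/def2-SVP to M06-2X/def2-TZVP//B3LYP-D3(BJ)/def2-SVP moves the barrier, counted from the minimum at the reactant end of the path, by 0.1 kcal/mol, which counts as about the same. Then the third: in electronic energy in the gas phase, the change from B3LYP-D3(BJ)/def2-SVP to ωB97M-V/def2-TZVP//B3LYP-D3(BJ)/def2-SVP moves the barrier, counted from the minimum at the reactant end of the path, by 0.4 kcal/mol, which counts as about the same.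

Now the barriers themselves, in that order: keeping the structures of the saddle point and of the minima on both sides as B3LYP-D3(BJ)/def2-SVP gave them, the barrier in electronic energy above the minimum at the reactant end of the path in the gas phase is 94.2 kcal/mol at B3LYP-D3(BJ)/def2-SVP, 94.4 kcal/mol at B3LYP/def2-SVP, 94.2 kcal/mol at M06-2X/def2-TZVP and 94.6 kcal/mol at ωB97M-V/def2-TZVP.

The reaction energies are left. At the geometry's own level the calculation gives a 35.9 kcal/mol reaction energy in electronic energy between the minima at the two ends of the path at B3LYP-D3(BJ)/def2-SVP in the gas phase. The next level yields a 36.2 kcal/mol reaction energy in electronic energy between the minima at the two ends of the path at B3LYP/def2-SVP//B3LYP-D3(BJ)/def2-SVP in the gas phase. Then I have a 33.3 kcal/mol reaction energy in electronic energy between the minima at the two ends of the path at M06-2X/def2-TZVP//B3LYP-D3(BJ)/def2-SVP in the gas phase. I close the list with a 34.0 kcal/mol reaction energy in electronic energy between the minima at the two ends of the path at ωB97M-V/def2-TZVP//B3LYP-D3(BJ)/def2-SVP in the gas phase.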